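Student: when somebody quotes "the barrier" for this cycloaddition, which number do they mean?

Tutor: Let us look at the two molecules before any number. The diene `[CH2:7]=[CH:4][C:6](=[CH2:8])C(F)(F)F` carries a trifluoromethyl group on C6, an inner carbon, and its two methylene ends are C7 and C8. The dienophile `[CH2:1]=[C:3](Br)C=O` carries both a bromine and an aldehyde group on C3, while C1 is a plain methylene end. In the product `O=C[C@:3]1(Br)[CH2:7][CH:4]=[C:6](C(F)(F)F)[CH2:8][CH2:1]1` two bonds are new. C7-C3 forms, and C8-C1 forms. C7-C4 drops to a single bond, C6-C8 drops to a single bond, and C3-C1 drops to a single bond. C4-C6 rises to a double bond. The reacting atoms form a ring of six atoms at the transition state, which is exo with the diene s-cis.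

The forecaster reasoned that the aldehyde group should make the dienophile a good partner, with the bromine expected to add some polarization. It reasoned that the trifluoromethyl group would pull electron density out of the diene and should make the climb harder. The forecaster thought that the pairing of C7 with C3 would be the electronically poorer orientation. For the reaction energy, the forecaster argued that trading two pi bonds for two sigma bonds should release a great deal of energy.

Now a convention is needed: the level is ωB97M-V/def2-TZVP//B3LYP-D3(BJ)/def2-SVP in the gas phase and the energies are given in electronic energy, unless something else is named; a barrier is counted from the separated molecules. For this saddle point the calculation gives a barrier of 16.1 kcal/mol in electronic energy above the separated molecules at ωB97M-V/def2-TZVP//B3LYP-D3(BJ)/def2-SVP in the gas phase. On that number, the blind forecast of 20.0 kcal/mol for the barrier in electronic energy above the separated molecules at ωB97M-V/def2-TZVP//B3LYP-D3(BJ)/def2-SVP in the gas phase came out 3.9 kcal/mol too high. The product side comes with a reaction energy of -52.1 kcal/mol in electronic energy between the separate, relaxed molecules of the two sides at ωB97M-V/def2-TZVP//B3LYP-D3(BJ)/def2-SVP in the gas phase. The blind forecast of -38.0 kcal/mol for the reaction energy in electronic energy between the separate, relaxed molecules of the two sides at ωB97M-V/def2-TZVP//B3LYP-D3(BJ)/def2-SVP in the gas phase came out 14.1 kcal/mol too high.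

Next we change the kind of energy and keep the saddle point. With vibrations in their ground state included we have a barrier of 17.5 kcal/mol in electronic energy with zero-point energy above the separated molecules at ωB97M-V/def2-TZVP//B3LYP-D3(BJ)/def2-SVP in the gas phase. The thermal step beyond that leads to a barrier of 17.0 kcal/mol in enthalpy above the separated molecules at ωB97M-V/def2-TZVP//B3LYP-D3(BJ)/def2-SVP in the gas phase. The free energy of activation is the free energy of the transition state minus that of the chosen starting point, and it is the quantity that enters a rate expression. Here it appears as a barrier of 30.1 kcal/mol in free energy (harmonic, 1 atm) above the separated molecules at ωB97M-V/def2-TZVP//B3LYP-D3(BJ)/def2-SVP in the gas phase. Treating the softest vibrations differently yields a barrier of 31.3 kcal/mol in free energy (low modes after Grimme, 1 atm) above the separated molecules at ωB97M-V/def2-TZVP//B3LYP-D3(BJ)/def2-SVP in the gas phase. Changing the standard state as well yields a barrier of 29.4 kcal/mol in free energy (low modes after Grimme, 1 M) above the separated molecules at ωB97M-V/def2-TZVP//B3LYP-D3(BJ)/def2-SVP in the gas phase.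

Finally, the starting point of the count. The two partners form a complex on their way in, and from there the same saddle point has a barrier of 20.2 kcal/mol in electronic energy above the complex of the two partners at ωB97M-V/def2-TZVP//B3LYP-D3(BJ)/def2-SVP in the gas phase. In free energy the same zero gives a barrier of 22.7 kcal/mol in free energy (harmonic, 1 atm) above the complex of the two partners at ωB97M-V/def2-TZVP//B3LYP-D3(BJ)/def2-SVP in the gas phase. At the level of the geometry, counted from the complex of the two partners the barrier in electronic energy at B3LYP-D3(BJ)/def2-SVP in the gas phase is 6.3 kcal/mol higher than counted from the separated molecules. The depth of the complex is no sharp number here: in a double-zeta basis close partners borrow each other's basis functions, and that lowers both the complex and the transition state by a few kcal/mol against the separated molecules.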